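The bonds to be broken in `O=[C:6]1[CH2:9][C:1](Cl)=[C:7](C(F)(F)F)[CH2:2][O:4]1>>O=[C:6]=[O:4].FC(F)(F)[C:7]([C:1](Cl)=[CH2:9])=[CH2:2]` are C9-C6 and C2-O4, and no bond forms between atoms that are unbonded in the reactant. The reactant is a six-membered cyclic ester with one oxygen and five carbons in its ring and one carbon-carbon double bond in that ring. The ring runs from the carbonyl carbon C6, whose second oxygen stands outside it, through the methylene carbon C9 to C1, which bears a chlorine atom. It continues across the double bond to C7, which bears a trifluoromethyl group, then through the methylene carbon C2 to the ring oxygen O4, which is joined back to C6. Each bond that breaks has a methylene carbon at one end and a ring atom of the ester group at the other. The ring opens into two molecules. O4-C6 rises to a double bond, and C6 now bears two doubly bonded oxygens in carbon dioxide. C9-C1 and C7-C2 each rise to a double bond, C1-C7 drops to a single bond, and C9 and C2 become the two methylene ends of a diene. For this reaction's class there is a card (a summary in numbers, counted over reactions of one class), made from 45 reactions that we computed ourselves; as drawn, each is a retro-hetero-Diels-Alder loss of carbon dioxide from a 3,6-dihydro-2-pyranone to a diene; all of them start from a 3,6-dihydro-2-pyranone with groups at positions 4 and 5, neither of them an aryl or hetaryl group; in all they have 9 to 12 non-hydrogen atoms. Measured from the minimum at the reactant end of the path, every barrier here is an electronic energy at ωB97M-V/def2-TZVP//B3LYP-D3(BJ)/def2-SVP in the gas phase. The barriers on the card centre on a median of 45.3 kcal/mol and, for eight of ten, stay between 36.4 kcal/mol and 50.5 kcal/mol. As an estimate for a member left out, the median of the others has a mean absolute error of 3.3 kcal/mol; for 58% of the members it lies within two kcal/mol. The card's estimate for this reaction, made without it, comes to 45.4 kcal/mol. This reaction's barrier from the calculation itself is 44.8 kcal/mol. Against the card's middle eight tenths this barrier lies inside the span. At 0.6 kcal/mol too high, the estimate's miss is smaller than the card's mean error of 3.3 kcal/mol. At the saddle point, the card has C9-C6 between 1.69 Å and 1.80 Å in eight of ten reactions and estimates 1.75 Å; calculated: 1.80 Å; the card has C2-O4 between 2.14 Å and 2.22 Å in eight of ten reactions and estimates 2.19 Å; calculated: 2.14 Å.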